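How does the pair on the left of `Br[C:7]#[N+:6][O-:9].c1ccc([C:3](c2ncco2)=[O:5])cc1>>Br[C:7]1=[N:6][O:9][C@:3](c2ccccc2)(c2ncco2)[O:5]1` turn into the ring on the right, and how high is the barrier on the way?

The bonds change in a ring of five atoms: C7, N6, O9, C3 and O5. Three of them belong to `Br[C:7]#[N+:6][O-:9]`, where C7 carries the bromine and is triple-bonded to N6, and N6 is bonded to O9; N6 bears the formal positive charge and O9 the formal negative one. The other two belong to `c1ccc([C:3](c2ncco2)=[O:5])cc1`, where C3 is double-bonded to O5 and carries a phenyl ring and an oxazole ring. Two bonds form, C7-O5 and O9-C3, and each joins one partner to the other. In `Br[C:7]1=[N:6][O:9][C@:3](c2ccccc2)(c2ncco2)[O:5]1` the ring is closed: C7 still carries the bromine and is double-bonded to N6, O5-C3 is a single bond, and C3 carries the phenyl and oxazole rings. C3 has three neighbours on the left and four on the right. Two things are open: where the transition state lies on the path, and how high it stands.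

As drawn, from left to right, this step is a 1,3-dipolar cycloaddition of a nitrile oxide to a carbonyl group.

Unless something else is named, an energy here is an electronic energy at B3LYP-D3(BJ)/def2-SVP in the gas phase and a barrier is counted from the complex of the two partners. The bond orders are of Wiberg's kind, in the IAO basis and the charges are IAO charges.

Take the atoms C7 and O5, and O9 and C3, the two pairs that the new bonds join. Along the path, the point at 3% of the stretch of the path in which the bonds change has an electronic energy at B3LYP-D3(BJ)/def2-SVP in the gas phase of 8.6 kcal/mol above the complex of the two partners, with 2.29 Å for C7-O5 (bond order 0.06), 2.55 Å for O9-C3 (0.06).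

Where does the transition state lie? The transition state is reached at 32% of the stretch of the path in which the bonds change. What are the distances between these pairs at that point? The point at 32% of the stretch of the path in which the bonds change has an electronic energy at B3LYP-D3(BJ)/def2-SVP in the gas phase of 16.0 kcal/mol above the complex of the two partners, with 1.88 Å for C7-O5 (bond order 0.36), 2.32 Å for O9-C3 (0.21). How far have the bond changes come there? Judged by how far the bond changes have come at the transition state, 28% on average (under 40% early, over 60% late), the transition state is early; the per cent of the stretch says where it lies on the way, which is another measure.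

How high is the transition state above the complex of the two partners? The calculation gives a 16.0 kcal/mol barrier at B3LYP-D3(BJ)/def2-SVP in the gas phase, in electronic energy, above the complex of the two partners. Beside it stands a 17.6 kcal/mol barrier at ωB97M-V/def2-TZVP//B3LYP-D3(BJ)/def2-SVP in the gas phase, in electronic energy, above the complex of the two partners. The path has a single stage.

Where do C7-O5 and O9-C3 stand on the other side of the transition state? The point at 76% of the stretch of the path in which the bonds change has an electronic energy at B3LYP-D3(BJ)/def2-SVP in the gas phase of 5.2 kcal/mol below the complex of the two partners, with 1.40 Å for C7-O5 (bond order 0.96), 1.85 Å for O9-C3 (0.61). The point at 76% of that stretch is not the path's end: its energy stands 15.2 kcal/mol above the minimum at the product end of the path. The step has a -20.4 kcal/mol reaction energy at B3LYP-D3(BJ)/def2-SVP in the gas phase, in electronic energy, between the minima at the two ends of the path. With the geometries unchanged, a better level, ωB97M-V/def2-TZVP, gives this step a reaction energy of -33.7 kcal/mol.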